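`C[n:5]1o[c:8](N)[cH:1][c:6]1=[O:4]`

Two bonds carry this step: N5-C8 forms, and N5-C6 breaks. In the reactant `C[n:5]1o[c:8](N)[cH:1][c:6]1=[O:4]`, N5 is a member of a five-membered ring, bonded to its methyl group, to the ring oxygen and to the carbonyl carbon C6. C8, the carbon that bears the amino group, is joined to the same ring oxygen and to C1. In the product `C[N:5]1O[C:8]1(N)[CH:1]=[C:6]=[O:4]`, N5 has left C6 and is attached to C8, so a three-membered ring of N5, the oxygen and C8 results. The chain that remains outside this small ring runs from C8 through C1 and C6 to O4. Along it, C8-C1 drops to a single bond, and C6-C1 rises to a double bond. The whole change reads `C[n:5]1o[c:8](N)[cH:1][c:6]1=[O:4]>>C[N:5]1O[C:8]1(N)[CH:1]=[C:6]=[O:4]`. At the saddle point the reacting atoms form a ring of four atoms.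

The saddle point and the minima on both sides of it were optimised at B3LYP-D3(BJ)/def2-SVP in the gas phase; every other level considered for this case is a single point on those structures. Three questions are open. How high is the barrier for moving N5 from C6 to C8? What does the product cost relative to the reactant? How much do the answers move when the level changes?

One convention applies throughout: unless something else is named, an energy here is an electronic energy at B3LYP-D3(BJ)/def2-SVP in the gas phase, and a barrier is counted from the minimum at the reactant end of the path.

As to the height, the barrier in electronic energy above the minimum at the reactant end of the path in the gas phase, always with the saddle point and the minima on both sides as optimised at B3LYP-D3(BJ)/def2-SVP, comes to 74.1 kcal/mol at B3LYP-D3(BJ)/def2-SVP, 74.3 kcal/mol at B3LYP/def2-SVP and 73.9 kcal/mol at M06-2X/def2-TZVP.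

The energy of reaction is taken in the same order of levels. The geometry's own level yields a reaction energy in electronic energy between the minima at the two ends of the path at B3LYP-D3(BJ)/def2-SVP in the gas phase that comes to 51.7 kcal/mol. Next comes a reaction energy in electronic energy between the minima at the two ends of the path at B3LYP/def2-SVP//B3LYP-D3(BJ)/def2-SVP in the gas phase that comes to 52.0 kcal/mol. The third evaluation returns a reaction energy in electronic energy between the minima at the two ends of the path at M06-2X/def2-TZVP//B3LYP-D3(BJ)/def2-SVP in the gas phase that comes to 45.3 kcal/mol.

What remains is the displacement of the barrier against the geometry's own level. For one of the two single-point levels, going from B3LYP-D3(BJ)/def2-SVP to B3LYP/def2-SVP//B3LYP-D3(BJ)/def2-SVP, in electronic energy in the gas phase, moves the barrier, counted from the minimum at the reactant end of the path, by 0.3 kcal/mol, which counts as about the same. For the other, going from B3LYP-D3(BJ)/def2-SVP to M06-2X/def2-TZVP//B3LYP-D3(BJ)/def2-SVP, in electronic energy in the gas phase, moves the barrier, counted from the minimum at the reactant end of the path, by 0.2 kcal/mol, which counts as about the same.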